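The step as drawn is `c12c([nH]cc2-c2nc(c(cn2)F)N[C@@H](C2(C)CCCC2)[CH2:5])ncc(F)c1.COC([CH:9]=[CH2:1])=O>>[nH]1c2c(c(c1)-c1nc(c(F)cn1)N[C@H]([CH2:5][CH2:1][CH:9]C(=O)OC)C1(CCCC1)C)cc(cn2)F`.

In the substrate, C5 is a methylene end carrying an unpaired electron. Its one carbon neighbour is a stereocentre, which bears an amino nitrogen joined to a fluorinated pyrimidine ring and also a quaternary carbon. That quaternary carbon holds a methyl group and belongs to a five-membered ring. In the methyl acrylate, C1 is the bare methylene end of the double bond, and C9 carries the ester group.

In kind, the step is an attack of a carbon radical on an alkene with an acceptor group.

Which bonds change? One bond forms, C5-C1, and none breaks. C1-C9 falls to a single bond. In the product the unpaired electron sits on C9, beside the ester group.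

How far apart are the two carbons of the new bond at the transition state? The computed structure has C5-C1 of length 2.30 Å in the transition state, against C5-C1 at 1.54 Å at the path's product end.

And what of the double bond that receives C5? Across the three structures, the computation finds a C1-C9 separation of 1.32 Å in the path's first minimum, C1-C9 at 1.35 Å at the transition state and C1-C9 at 1.48 Å in the path's last minimum.

How high is the barrier to this addition, and where does the step finish in energy?

OrbMol v2 (a neural network potential) provided energies and geometries. For the energies, the zero is the two partners' complex, with gas-phase electronic energy.

The addition of C5 to C1 has a barrier that comes to 7.5 kcal/mol. The balance of the step is a reaction energy that comes to -26.3 kcal/mol from one end of the path to the other. The barrier counts from a single conformer and arrangement of the partners, and a lower one may exist. The potential approximates ωB97M-V in def2-TZVPD.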